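Which bonds have to be made and broken, and between which labelled atoms, in `O=[C:6]1[CH2:8][CH:5]=[C:1](c2ccccc2F)[CH2:2][O:3]1>>O=[C:6]=[O:3].Fc1ccccc1[C:1]([CH:5]=[CH2:8])=[CH2:2]`?

As drawn, from left to right, this step is a retro-hetero-Diels-Alder loss of carbon dioxide from a 3,6-dihydro-2-pyranone to a diene.

Two bonds break: C8-C6 and C2-O3. No bond forms between atoms that are unbonded in the reactant. C8-C5 rises to a double bond, and C1-C2 rises to a double bond. O3-C6 rises to a double bond. C5-C1 drops to a single bond.

What does the reactant carry at these atoms? Its ring has six members, in the order O3, C6, C8, C5, C1, C2. C6 is a carbonyl carbon, bonded to an oxygen outside the ring as well as to O3. C8 and C2 are methylene carbons, C5 bears one hydrogen, and C1 bears a phenyl ring with fluorine on the carbon next to the point of attachment.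

What do the two products hold? One is carbon dioxide, in which C6 holds O3 and the carbonyl oxygen. The other is the open-chain diene, whose methylene ends are C8 and C2 and whose inner carbons are C5 and C1, with the fluorophenyl group on C1.

A barrier is counted from the reactant at its lowest located minimum; nothing was optimised in a solvent model: the gas-phase geometries are kept, and the energy in such a model is computed on them as they are; barriers are told in electronic energy, at B3LYP-D3(BJ)/def2-SVP. This step's barrier stands at 39.6 kcal/mol in a conductor-like polarizable continuum model of acetonitrile and at 40.0 kcal/mol in the SMD (solvation model based on density) continuum model of acetonitrile; that makes a shift of +0.4 kcal/mol. Across the 493 steps counted in this class, the same change of model shifts the barrier by +0.7 kcal/mol in the median, and by +0.3 kcal/mol to +1.1 kcal/mol in eight of ten; this step, itself counted, lies within that span. Should a further step of the class come up, add 0.7 kcal/mol to its barrier in the conductor-like model of acetonitrile to estimate the one in the SMD model of acetonitrile, the margin being 0.4 kcal/mol (so far does the span reach from its median); such a margin leaves each model's own error aside; with 0.4 kcal/mol of margin on 0.7 kcal/mol, eight cases of ten share the sign of the shift, while its size runs from +0.3 kcal/mol to +1.1 kcal/mol. This step's barrier by the rule is 39.6 kcal/mol plus 0.7 kcal/mol, which is 40.3 kcal/mol, beside 40.0 kcal/mol computed in the SMD model of acetonitrile, a distance of 0.3 kcal/mol, inside the margin; the barrier in the conductor-like model of acetonitrile, left as it is, lies 0.4 kcal/mol from the value computed in the SMD model of acetonitrile.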